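In `C[C@H:7]([C:3]#N)/[C:1](O)=[N:2]/N` the carbon C7 carries a methyl group, a hydrogen, the cyano carbon C3 and the carbon C1. C1 bears a hydroxyl group and is drawn with a double bond to the nitrogen N2, and N2 in turn holds an amino group. The product `C/[CH:7]=[C:1](\O)[N:2](N)[C:3]#N` has the cyano group on N2, with the amino group still beside it.

Reading one structure against the other gives the changes. The bond C7-C3 breaks, and the bond N2-C3 forms. C7-C1 rises to a double bond, and C1-N2 drops to a single bond. The cyano group therefore moves from one end of the three-atom chain C7, C1, N2 to the other end, while the double bond moves the opposite way along that chain. At the saddle point the reacting atoms C7, C1, N2 and C3 form a ring of four atoms. The hydroxyl group, the methyl group and the amino group keep their places throughout.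

The saddle point and the minima on both sides were optimised at B3LYP-D3(BJ)/def2-SVP in the gas phase; each of the other levels is a single point on these structures. How high is the barrier of this migration, and how much does the number depend on the level that evaluates it? Before any answer the convention has to be fixed: energies are given in electronic energy at B3LYP-D3(BJ)/def2-SVP in the gas phase, unless something else is named, and a barrier is counted from the minimum at the reactant end of the path.

The shifts come before the barriers themselves. For one of the two other levels, going from B3LYP-D3(BJ)/def2-SVP to B3LYP/def2-SVP//B3LYP-D3(BJ)/def2-SVP, in electronic energy in the gas phase, moves the barrier, counted from the minimum at the reactant end of the path, by 0.2 kcal/mol, which counts as about the same. For the other, going from B3LYP-D3(BJ)/def2-SVP to ωB97M-V/def2-TZVP//B3LYP-D3(BJ)/def2-SVP, in electronic energy in the gas phase, raises the barrier, counted from the minimum at the reactant end of the path, by 4.7 kcal/mol.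

Now the barriers, with the geometry's own level in the lead and the other two levels in the order just used: keeping the structures of the saddle point and of the minima on both sides as B3LYP-D3(BJ)/def2-SVP gave them, the barrier in electronic energy above the minimum at the reactant end of the path in the gas phase is 64.5 kcal/mol at B3LYP-D3(BJ)/def2-SVP, 64.3 kcal/mol at B3LYP/def2-SVP and 69.1 kcal/mol at ωB97M-V/def2-TZVP.

What does the step cost between its two minima? At the geometry's own level the calculation finds a reaction energy of 17.7 kcal/mol in electronic energy between the minima at the two ends of the path at B3LYP-D3(BJ)/def2-SVP in the gas phase. The single points that come next in the order yield a reaction energy of 17.6 kcal/mol in electronic energy between the minima at the two ends of the path at B3LYP/def2-SVP//B3LYP-D3(BJ)/def2-SVP in the gas phase. The remaining level returns a reaction energy of 22.8 kcal/mol in electronic energy between the minima at the two ends of the path at ωB97M-V/def2-TZVP//B3LYP-D3(BJ)/def2-SVP in the gas phase.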